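`C[N-:2][N+:3]#[C:9]c1ccc(F)cc1.FC(F)(F)[N:4]=[CH2:5]`

A methyl group sits on N2 and a para-fluorophenyl group on C9 of one reactant; a trifluoromethyl group sits on N4 and two hydrogens on C5 of the other. The reaction as drawn is `C[N-:2][N+:3]#[C:9]c1ccc(F)cc1.FC(F)(F)[N:4]=[CH2:5]>>C[N:2]1[N:3]=[C:9](c2ccc(F)cc2)[N:4](C(F)(F)F)[CH2:5]1`. The step drawn here, read from left to right, is a 1,3-dipolar cycloaddition of a nitrile imine to an imine. The nitrile imine `C[N-:2][N+:3]#[C:9]c1ccc(F)cc1` is an open chain of N2, N3 and C9, with a formal negative charge on N2, a formal positive charge on N3 and a triple bond between N3 and C9. The imine `[CH2:5]=[N:4]C(F)(F)F` has a double bond between N4 and C5, which makes C5 a methylene end. The product `C[N:2]1[CH2:5][N:4](C(F)(F)F)[C:9](c2ccc(F)cc2)=[N:3]1` is a neutral molecule built on a five-membered ring of three nitrogen atoms and two carbon atoms, in the sequence N2, N3, C9, N4, C5. Two bonds form: C9-N4 links the aryl-bearing carbon of the nitrile imine to the nitrogen of the imine, and N2-C5 links the methyl-bearing nitrogen to the methylene carbon. The triple bond C9-N3 becomes a double bond, and N4-C5 drops to a single bond. The formal charges on N2 and N3 have no counterpart in the product, which is drawn without charges. N2 and N4 each carry three single bonds in the ring compound, one of them to the methyl or trifluoromethyl group.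

Electronic energies in the gas phase are used throughout; by reaction energy is meant the difference between the separate, relaxed molecules of the two sides; the two levels differ in how the energy is computed, not in the structures: the geometries are those of B3LYP-D3(BJ)/def2-SVP. From B3LYP-D3(BJ)/def2-SVP to B3LYP-D3(BJ)/def2-TZVP this step's reaction energy goes from -63.1 kcal/mol to -54.1 kcal/mol; that is a shift of +9.0 kcal/mol. In this class, with 56 steps counted, the shift has its median at +7.8 kcal/mol; +6.6 kcal/mol to +9.8 kcal/mol holds eight of ten; among those counted, this step lies inside that span. On a further step of the class, its reaction energy at B3LYP-D3(BJ)/def2-SVP plus 7.8 kcal/mol stands for the one at B3LYP-D3(BJ)/def2-TZVP, give or take 2.0 kcal/mol, that span's farthest reach from its median; the margin tells how well the one level can stand in for the other in this class, not how accurate either is. On this step: -63.1 kcal/mol plus 7.8 kcal/mol gives -55.3 kcal/mol; the calculation at B3LYP-D3(BJ)/def2-TZVP has -54.1 kcal/mol, 1.2 kcal/mol away, inside the margin; taken over unchanged, the value at B3LYP-D3(BJ)/def2-SVP would lie 9.0 kcal/mol from the one at B3LYP-D3(BJ)/def2-TZVP. With the geometries unchanged, a better level, ωB97M-V/def2-TZVP, gives this step a reaction energy of -66.6 kcal/mol.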